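`c1(C(=O)N[C@@H]2C[C@@H:3]([C:5]([NH:7]C3CCCC3)=O)[N:6]([CH2:4]2)[C:2](=[O:1])CN)ccccc1`

An aminomethyl group and a carbonyl oxygen O1 sit on the carbon C2 of `c1(C(=O)N[C@@H]2C[C@@H:3]([C:5]([NH:7]C3CCCC3)=O)[N:6]([CH2:4]2)[C:2](=[O:1])CN)ccccc1`, case A, and C2 is bonded to the ring nitrogen N6 of a pyrrolidine. N6 is flanked by C3, which bears a carboxamide through C5, and by the methylene C4. The nitrogen of that carboxamide holds a cyclopentyl group and the hydrogen H7, and a benzoylamino group sits on the ring carbon next to C4. In `C(=O)([C@H:9]1[N:10]([C:8]([C:13](NC(c2csc(n2)-c2cccnc2)=O)=C)=[O:11])[CH2:12]CC1)OC`, case B, the carbon C8 carries O11 and is bonded to the pyrrolidine nitrogen N10, which is flanked by C9, bearing a methyl ester, and by the methylene C12. The other neighbour of C8 is the alkene carbon C13, which holds a terminal methylene and an amide nitrogen, and that amide leads to a thiazole ring with a pyridine ring attached. Alike at the moving part are the carbonyl carbon, the ring nitrogen without hydrogen, and the pair of ring neighbours, one substituted and one a plain methylene. In each the step is a rotation around the carbon-nitrogen bond of a tertiary amide. Different are the acyl side, a methylene carbon in case A against an alkene carbon in case B, and the ring substituent, an amide with its hydrogen H7 against an ester. Coordinates and energies stem from OrbMol v2, which is a neural network potential. C3 and C4 of case A trade places: C3 is on the side of O1 at the start, C4 at the end. C2-N6 of case A moves from 1.35 Å through 1.44 Å at the saddle to 1.36 Å. C3-C5 of case A turns as well on the way. What becomes of the contact between H7 and O1 on the way? The contact H7···O1 of case A reads 4.2 Å in the transition structure, against 2.0 Å at the start and 3.4 Å at the end. The potential imitates ωB97M-V/def2-TZVPD. Case B takes the same kind of path. At the start C9 of case B stands on the side of O11, and at the end C12 does. C8-N10 of case B moves from 1.36 Å through 1.44 Å at the transition state to 1.37 Å. The group joined through C13-C8 of case B turns as well. The measure is gas-phase electronic energy, from the first minimum. The two paths have an 18.7 kcal/mol barrier for case A and a 13.6 kcal/mol barrier for case B. One starting conformer of each molecule was followed. The end of case A lies 3.7 kcal/mol above the start. Each molecule has one located saddle point here, and others may exist. End minus start of case B is 0.2 kcal/mol, too little to call one the lower. Which of the two saddle points stands higher above its start? The barrier of case A is 5.1 kcal/mol higher than that of case B. Case A brings an amide at C3 and an aminomethyl group at C2, and case B brings an ester at C9 and an alkene carbon at C13. These are different molecules, so a gap in barrier need not come from the axis alone.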